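`CO[C@@H:4]1[C:6](=O)[CH:1]=[C:5]1O[Si](C)(C)C>>CO/[CH:4]=[C:5](/O[Si](C)(C)C)[CH:1]=[C:6]=O`

`CO[C@@H:4]1[C:6](=O)[CH:1]=[C:5]1Oc1ccccc1>>CO/[CH:4]=[C:5](/Oc1ccccc1)[CH:1]=[C:6]=O`

The two reactions shown share their class: either one, taken from left to right as drawn, is an electrocyclic ring opening of a cyclobutenone to a vinylketene.

Both the trimethylsiloxy member and the phenoxy member have a cyclobutenone on the left-hand side, a ring of four carbon atoms, and a vinylketene on the right-hand side, an open chain. In the cyclobutenone, C6 carries the carbonyl oxygen, C1 carries a hydrogen and is double-bonded to C5, and C4 carries a hydrogen and a methoxy group and is joined to both C5 and C6. In the vinylketene, the chain runs from C4 through C5 and C1 to C6, and the ketene oxygen ends it. For both members, C6-C4 breaks and the ring is open; the right-hand side has no pair of bonded atoms that the left-hand side lacks. C5-C4 rises to a double bond, C6-C1 rises to a double bond, and C1-C5 drops to a single bond. The one group that is changed stands on C5, bound through its oxygen: a trimethylsiloxy group in the trimethylsiloxy member, a phenoxy group in the phenoxy member. On each side it therefore sits directly on an atom whose bonds change, with C4 and C1 as that atom's neighbours.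

What is compared throughout is the electronic reaction energy in the gas phase; structures are not part of the comparison: reactants and products are those optimised at B3LYP-D3(BJ)/def2-SVP for both levels; lower means more negative or less positive, and a lower member is named only where the two differ by more than 1.0 kcal/mol; for both members the reaction energy is taken between the reactant and the product, each at its lowest located minimum, right-hand side less left-hand side.

Taken at M06-2X/def2-TZVP, the reaction energy is 2.8 kcal/mol in the trimethylsiloxy member's case and -1.4 kcal/mol in the phenoxy member's; the two differ by 4.2 kcal/mol, with the phenoxy member the lower.

At ωB97M-V/def2-TZVP, 5.5 kcal/mol is computed as the reaction energy of the trimethylsiloxy member, 0.9 kcal/mol as that of the phenoxy member; the difference comes to 4.6 kcal/mol, and the lower value belongs to the phenoxy member.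

The phenoxy member's reaction energy less the trimethylsiloxy member's equals the energy of an exchange on paper, in which the phenoxy member's reaction runs forwards and the trimethylsiloxy member's backwards.

The trimethylsiloxy member's reaction energy shifts by +2.7 kcal/mol between M06-2X/def2-TZVP and ωB97M-V/def2-TZVP; the phenoxy member's shifts by +2.3 kcal/mol; with its sign, the difference is -4.2 kcal/mol before and -4.6 kcal/mol after the change, 0.4 kcal/mol apart.

In this class, where 350 pairs of 307 reactions are counted, signs aside, the median is 2.4 kcal/mol for a reaction energy's shift and 0.3 kcal/mol for a difference's change, and 0.6 kcal/mol bounds the change in eight pairs out of ten; ranking is possible at M06-2X/def2-TZVP for 247 pairs: at ωB97M-V/def2-TZVP the ranking comes out the same in 229, opposite in none, too close to call in 18; this pair was itself counted.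

For one more pair from the class, estimate the difference at ωB97M-V/def2-TZVP by the one at M06-2X/def2-TZVP; eight times out of ten the two lie within 0.6 kcal/mol; the lower member stays the lower in 229 of 247 pairs that can be ranked; one reaction energy alone shifts by 2.4 kcal/mol in the median, at least double the 0.3 kcal/mol of a difference; what is measured is the change of level, not the error of either level.

Held against that rule, this pair's difference changes by 0.4 kcal/mol, within the rule's 0.6 kcal/mol; the ranking is the same both times: the phenoxy member lies lower at M06-2X/def2-TZVP and at ωB97M-V/def2-TZVP.

How often such an estimate holds was counted on some computed cases of the class; for further cases it may hold less often.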